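Notes to self on the methanol loss from `C=[C:3]([O:7]C)[N:6](CN)[NH2:9]`. Start with what the drawing shows. C3 is the inner carbon of a terminal alkene. It carries the methoxy oxygen O7 and the nitrogen N6. N6 bears three groups: C3, an aminomethyl arm, and the amino nitrogen N9, which holds H9. Going round H9, N9, N6, C3, O7 gives a ring of five atoms, and that is the ring of the transition state. The products are `[H]/[N:9]=[N+:6](\CN)[C-:3]=C` and methanol, `C[OH:7]`. In the drawn product N6 has a formal positive charge and C3 a formal negative one, and N9 is doubly bonded to N6.

Three bonds change as drawn. O7-H9 forms. C3-O7 breaks. N9-H9 breaks.

What would one expect with only the structures in hand? The forecaster reasoned that a charge-separated product should be costly without a medium around it, so the transition state should lie close to the product side. The forecaster argued that the hydrogen on N9 should be a poor proton to give away, and that O7 should be a poor taker while still attached to carbon. It reasoned that the drive for the proton shift would appear only once the carbon-oxygen bond had lengthened and negative charge had built up on O7. The forecaster expected the oxygen to leave with help from the lone pair on N6. From this it expected the carbon-oxygen bond to go ahead of the nitrogen-hydrogen bond, and it expected a path of two consecutive events over one saddle, loosening and then proton capture. The barrier should be raised, the forecaster thought, by the weak acidity, the small ring for the transfer and the charge separation.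

Now the path itself. Conventions for these notes: the level is B3LYP-D3(BJ)/def2-SVP in the gas phase and the energies are given in electronic energy, unless something else is named; a barrier is counted from the minimum at the reactant end of the path. Also, the bond orders are of Wiberg's kind, in the IAO basis.

The thing to watch on the way up is how O7 stands relative to C3 and to H9. The calculation gives a point where, 23% into the stretch of the path in which the bonds change, the electronic energy at B3LYP-D3(BJ)/def2-SVP in the gas phase stands at 32.8 kcal/mol above the minimum at the reactant end of the path; O7-H9 is 1.75 Å long (bond order 0.07), C3-O7 is 1.67 Å long (0.79), N9-H9 is 1.03 Å long (0.84).

Next question: how high is the top? The calculation gives a 63.5 kcal/mol barrier in electronic energy above the minimum at the reactant end of the path at B3LYP-D3(BJ)/def2-SVP in the gas phase. A single-point check on the same geometry gives a 68.4 kcal/mol barrier in electronic energy above the minimum at the reactant end of the path at ωB97M-V/def2-TZVP//B3LYP-D3(BJ)/def2-SVP in the gas phase. On the height, the blind forecast of 42.0 kcal/mol for the barrier in electronic energy above the minimum at the reactant end of the path at B3LYP-D3(BJ)/def2-SVP in the gas phase came out 21.5 kcal/mol too low.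

Where does the top sit? On that, the blind forecast that the transition state would be late holds: judged by how far the bond changes have come, the transition state is late.

Then the two bonds to H9, the one it leaves and the one it makes. The calculation finds that along the path O7-H9 and N9-H9 change together.

How does C3-O7 relate to the proton shift? On the sequence: the blind forecast that C3-O7 would change before N9-H9 along the path has the numbers leaning in its favour: they put C3-O7 ahead, though not by enough on every measure for a firm call. On the number of events: the forecast that the path would run in two stages does not hold: along the path the bonds change in one stage.

Finally, look at the product end, where methanol should be recognisable and C3 stands without its oxygen. In the calculation, 99% into the stretch of the path in which the bonds change, the electronic energy at B3LYP-D3(BJ)/def2-SVP in the gas phase stands at 56.7 kcal/mol above the minimum at the reactant end of the path; O7-H9 is 1.00 Å long (bond order 0.71), C3-O7 is 2.47 Å long (0.07), N9-H9 is 1.69 Å long (0.17).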